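Student: Which bonds have to be made and broken to get from the left side to the right side of `O=[C:2]=[CH:7]Br.CCO[CH:1]=[CH2:9]>>CCO[C@H:1]1[C@H:7](Br)[C:2](=O)[CH2:9]1`?

Tutor: Two bonds form, C7-C1 and C2-C9. C7-C2 drops to a single bond, and C9-C1 drops to a single bond. As drawn, from left to right, this step is a [2+2] cycloaddition of a ketene with an alkene to a cyclobutanone. The ketene `O=[C:2]=[CH:7]Br` is bromoketene: C2 is its carbonyl carbon, and the bromine stands on C7. The alkene `[CH2:9]=[CH:1]OCC` is ethyl vinyl ether, with the ethoxy group on C1 and a methylene end at C9. The right side holds one molecule, `CCO[C@@H:1]1[CH2:9][C:2](=O)[C@H:7]1Br`, with a four-membered ring and a ketone. The new bond C7-C1 joins the carbon bearing bromine to the carbon bearing the ethoxy group, and the new bond C2-C9 joins the carbonyl carbon to the methylene end. C1 and C7 are stereocentres there, each drawn with a defined configuration.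

In this class two molecules become one; for both reaction energies the reactant side's energy is taken off the product side's: a difference between the separate, relaxed molecules of the two sides; geometries, harmonic frequencies and energies are all computed at B3LYP-D3(BJ)/def2-SVP in the gas phase; 298.15 K, every species an ideal gas at 1 atm. This step has an electronic reaction energy of -31.0 kcal/mol; in free energy it stands at -15.1 kcal/mol: a correction of +15.9 kcal/mol. +13.4 kcal/mol is the entropy term by itself: two freely moving molecules have become one, which trades translation and rotation for vibration; beside the entropy term stands +2.5 kcal/mol of zero-point energy and thermal enthalpy. Class aside, over 22,021 computed steps in which two molecules become one, none larger than 28 non-hydrogen atoms, the middle one of the corrections is +18.1 kcal/mol; four in five stay between +16.1 kcal/mol and +19.7 kcal/mol; for a similar step of a class not counted here: add 18.1 kcal/mol to its electronic reaction energy; margin 2.0 kcal/mol. That margin comes from the classes counted, most of them cycloadditions, and does not hold for every class: many steps that join two molecules add only about 15 kcal/mol. Narrowed to this class (85 counted steps) the median correction is +17.1 kcal/mol and four in five fall between +16.0 kcal/mol and +18.3 kcal/mol; this step lies under that range. On a further step of the class the estimate of the reaction energy in free energy is its electronic reaction energy plus 17.1 kcal/mol, give or take 1.2 kcal/mol (how far that range reaches from its median); such a margin covers the correction alone and says nothing of how accurate either reaction energy is. Here the rule by the count of molecules yields -12.9 kcal/mol and the calculation -15.1 kcal/mol: a gap of 2.2 kcal/mol, outside that rule's margin of 2.0 kcal/mol. By the class's median, -31.0 kcal/mol plus 17.1 kcal/mol, the estimate for this step is -13.9 kcal/mol: a gap of 1.2 kcal/mol to the computed -15.1 kcal/mol, inside the class's margin of 1.2 kcal/mol; the nearer estimate is the class's; a step beyond the end of the class's range that lies nearer the median can still lie inside the class's margin, which is that range's longer side.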